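Let us begin with what the forecaster could see and what stayed hidden. It had the two drawn structures, the list of bonds that change, and the question. It had no geometry, no energy and no bond order from any calculation. We put the same things on the board: the reactant `C[C@@]12[C:7](=O)[CH2:2][C@@H:5]1[NH:1]2` and the product `C[C@]1([CH:5]=[CH2:2])[C:7](=O)[NH:1]1`.

We read the drawing ourselves. In the reactant a four-membered ring holding the carbonyl carbon C7 and the methylene carbon C2 shares an edge with a three-membered ring that holds N1. The shared edge runs between C5 and the carbon that bears the methyl group. In the product N1 sits in a new three-membered ring beside C7, and C5 and C2 hang outside it as a vinyl group. Three bonds must change as drawn. N1-C7 forms. C2-C7 breaks. N1-C5 breaks. And C5-C2 rises to a double bond. The four reacting atoms make a ring of four at the saddle point.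

Now the forecast. The forecaster reasoned that the fused small rings leave the breaking bonds weak in the reactant. It thought that C7 should be ready to take up the nitrogen lone pair as C2 departs. The forecaster concluded that the barrier should therefore lie below the cost of cleaving an ordinary ring bond without such help. It expected all three bonds to change together, and it expected some energy to be released. The forecaster inferred that the transition state should be central. For the geometry it pictured C2-C7 stretched out, and it pictured N1-C7 as long, with nitrogen only beginning to bond to the carbonyl carbon.

With that on the board we turn to the calculation.

The energies at B97-D3/def2-mSVP are electronic energies with zero-point energy in the gas phase, each side as the set optimised it: the energies and the saddle point come from the data set of Grambow, Pattanaik and Green, which checked that the motion of the imaginary mode fits the bonds that change and reports no path followed down from the saddle point. Ours, at B3LYP-D3(BJ)/def2-SVP on the set's geometries, are the bond orders (Wiberg, IAO basis), the IAO charges and any energy named at that level.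

We look at the geometry of the saddle point, and the calculation gives lengths of 1.60 Å for N1-C7 and 1.85 Å for C2-C7 and 1.96 Å for N1-C5 at the transition state. For reference we set the neighbouring pictures beside it. The calculation gives C2-C7 measuring 1.56 Å in the reactant and N1-C5 measuring 1.45 Å. On the other side it gives N1-C7 measuring 1.37 Å in the product.

Next the bond orders, which tell how much bonding each contact holds at that one picture. The calculation gives N1-C7 with a bond order of 0.71 at the transition state and C2-C7 with a bond order of 0.58. It also gives N1-C5 with a bond order of 0.41 and C5-C2 with a bond order of 1.26. On the two breaking bonds: the bond order of C2-C7 at the transition state, 0.58, is larger than that of N1-C5, 0.41.

How far has each bond come, as a share of its own change? On the new bond and the ring carbon-carbon bond: N1-C7 has made 60% of its change in bond order at the transition state, and C2-C7 has made 39% of its change in bond order. On the bond to nitrogen in the small ring: N1-C5 has made 60% of its change in bond order. At the transition state, C2-C7 is less advanced than N1-C7. At the transition state, C2-C7 is less advanced than N1-C5. Over the set of them, on average the three forming and breaking bonds stand at 53% of their change in bond order at the transition state. The calculation adds a synchronicity of 0.86 at the transition state and a single imaginary frequency of 632i cm-1.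

Do the charges shift between the two pictures? For the carbonyl carbon the calculation gives a charge of 0.35 e on C7 in the reactant and a charge of 0.39 e on C7 at the transition state. For nitrogen it gives a charge of -0.39 e on N1 in the reactant and a charge of -0.41 e on N1 at the transition state.

Now the energies. The calculation gives a barrier of 63.2 kcal/mol above the reactant. For the balance between the two sides it gives a reaction energy that comes to -0.8 kcal/mol. For the back reaction it gives a reverse barrier above the product that comes to 64.0 kcal/mol.

That leaves the verdicts, item by item. On the look of the saddle point: the blind forecast that the transition state would be central holds: the transition state is central. On the new bond to nitrogen: the blind forecast of 2.05 Å for N1-C7 at the transition state is 0.45 Å longer than the calculated value. On the breaking carbon-carbon bond: the forecast of 2.10 Å for C2-C7 is 0.25 Å longer than the calculated value. On the height of the climb: the blind forecast of 29.0 kcal/mol for the barrier lies 34.2 kcal/mol under the calculated value.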